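Start with what the drawing itself can vouch for: `C[S:3]Cc1cccc(F)c1.C[CH2:7][Cl:6]>>C[S@+:3](Cc1cccc(F)c1)[CH2:7]C.[Cl-:6]`. S3 carries a methyl group and a benzylic methylene, and the ring behind that methylene bears a fluorine meta to it. C7 is a methylene carbon with a methyl group on one side and Cl6 on the other. S3-C7 forms and C7-Cl6 breaks. Two molecules with no formal charge go in, and a cation with its positive charge on S3 comes out beside a chloride anion.

As drawn, from left to right, this step is a bimolecular alkylation of a sulfide by an alkyl halide to a sulfonium salt.

What can be said about the height of the barrier from these groups alone? The forecaster pictured a lone pair of S3 attacking C7 from the side opposite Cl6. It reasoned that the meta fluorine would slightly reduce the nucleophilicity of S3. The forecaster reasoned that the methyl group on C7 would make that carbon a little less accessible. The forecaster thought chloride an adequate leaving group, and it judged the bond to C7 fairly strong. The forecaster inferred the height of the barrier from these points.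

And what of the balance of the step? The forecaster reasoned that separating charge would cost energy and that the surrounding continuum would recover part of that cost. It expected the ions to lie above the neutral reactants in electronic energy.

Before any of this can be tested, one has to ask which barrier is meant and where it is counted from. Barriers are counted from the separated molecules; unless something else is named they are given in electronic energy, in a conductor-like polarizable continuum model of acetonitrile, at ωB97M-V/def2-TZVP//B3LYP-D3(BJ)/ma-def2-SVP (with p functions on hydrogen); the geometries were optimised in that medium too. For the saddle point the calculation finds a barrier of 22.5 kcal/mol in electronic energy above the separated molecules at ωB97M-V/def2-TZVP//B3LYP-D3(BJ)/ma-def2-SVP (with p functions on hydrogen) in a conductor-like polarizable continuum model of acetonitrile. The blind forecast of 30.0 kcal/mol for the barrier in electronic energy above the separated molecules at ωB97M-V/def2-TZVP//B3LYP-D3(BJ)/ma-def2-SVP (with p functions on hydrogen) in a conductor-like polarizable continuum model of acetonitrile was 7.5 kcal/mol too high.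

Is that the number to trust, or only the first of several? Adding the vibrational ground state gives a barrier of 22.5 kcal/mol in electronic energy with zero-point energy above the separated molecules at ωB97M-V/def2-TZVP//B3LYP-D3(BJ)/ma-def2-SVP (with p functions on hydrogen) in a conductor-like polarizable continuum model of acetonitrile. Enthalpy is the next thing to check, and it brings a barrier of 22.8 kcal/mol in enthalpy above the separated molecules at ωB97M-V/def2-TZVP//B3LYP-D3(BJ)/ma-def2-SVP (with p functions on hydrogen) in a conductor-like polarizable continuum model of acetonitrile. Free energy with harmonic modes comes out as a barrier of 33.6 kcal/mol in free energy (harmonic, 1 atm) above the separated molecules at ωB97M-V/def2-TZVP//B3LYP-D3(BJ)/ma-def2-SVP (with p functions on hydrogen) in a conductor-like polarizable continuum model of acetonitrile. What do the low modes do to that figure? Their separate treatment gives a barrier of 34.8 kcal/mol in free energy (low modes after Grimme, 1 atm) above the separated molecules at ωB97M-V/def2-TZVP//B3LYP-D3(BJ)/ma-def2-SVP (with p functions on hydrogen) in a conductor-like polarizable continuum model of acetonitrile.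

One more choice remains open. A standard state says at what concentration each dissolved species is taken to be when its free energy is counted. On the molar reference, the harmonic treatment yields a barrier of 31.7 kcal/mol in free energy (harmonic, 1 M) above the separated molecules at ωB97M-V/def2-TZVP//B3LYP-D3(BJ)/ma-def2-SVP (with p functions on hydrogen) in a conductor-like polarizable continuum model of acetonitrile. The low-mode treatment on that reference yields a barrier of 32.9 kcal/mol in free energy (low modes after Grimme, 1 M) above the separated molecules at ωB97M-V/def2-TZVP//B3LYP-D3(BJ)/ma-def2-SVP (with p functions on hydrogen) in a conductor-like polarizable continuum model of acetonitrile.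

What happens if the geometries stay and the method of the single points is exchanged? With the saddle point and the minima on both sides kept as optimised at B3LYP-D3(BJ)/ma-def2-SVP (with p functions on hydrogen), the barrier in electronic energy above the separated molecules in a conductor-like polarizable continuum model of acetonitrile comes to 13.3 kcal/mol at B3LYP-D3(BJ)/ma-def2-SVP (with p functions on hydrogen), 23.5 kcal/mol at M06-2X/def2-TZVP, 19.9 kcal/mol at PBE0-D3(BJ)/def2-TZVP, 22.6 kcal/mol at ωB97X-D/def2-TZVP and 22.5 kcal/mol at ωB97M-V/def2-TZVP.

Where, finally, does the step lead? The path at the geometry's own level ends with a reaction energy in electronic energy between the minima at the two ends of the path at B3LYP-D3(BJ)/ma-def2-SVP (with p functions on hydrogen) in a conductor-like polarizable continuum model of acetonitrile that comes to -5.9 kcal/mol. The reference level gives a reaction energy in electronic energy between the minima at the two ends of the path at ωB97M-V/def2-TZVP//B3LYP-D3(BJ)/ma-def2-SVP (with p functions on hydrogen) in a conductor-like polarizable continuum model of acetonitrile that comes to -2.1 kcal/mol. The calculation also has a reaction energy in electronic energy between the separate, relaxed molecules of the two sides at ωB97M-V/def2-TZVP//B3LYP-D3(BJ)/ma-def2-SVP (with p functions on hydrogen) in a conductor-like polarizable continuum model of acetonitrile that comes to 0.0 kcal/mol. The blind forecast of 9.0 kcal/mol for the reaction energy in electronic energy between the separate, relaxed molecules of the two sides at ωB97M-V/def2-TZVP//B3LYP-D3(BJ)/ma-def2-SVP (with p functions on hydrogen) in a conductor-like polarizable continuum model of acetonitrile was 9.0 kcal/mol too high.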